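In `CC(=O)[CH:8]=[N+:6]=[N-:1].COC(=O)[C:9]#[N:3]>>COC(=O)[C:9]1=[N:3][N:1]=[N:6][C@H:8]1C(C)=O`, two bonds have to be made, C8-C9 and N1-N3, and none has to be broken outright: C8-N6 drops to a single bond and C9-N3 drops to a double bond. The step drawn here, read from left to right, is a 1,3-dipolar cycloaddition of a diazo compound to a nitrile.

The diazo compound `CC(=O)[CH:8]=[N+:6]=[N-:1]` supplies a chain of three reacting atoms, C8, N6 and N1, joined as drawn by two double bonds. N6 carries the formal positive charge and the terminal N1 carries the formal negative charge. C8 bears one hydrogen and an acetyl group, and the carbonyl carbon of that group is bonded directly to C8. The nitrile `COC(=O)[C:9]#[N:3]` supplies two reacting atoms, C9 and N3, joined by a triple bond. N3 is the terminal atom and bears no substituent, while C9 bears a methyl ester group through the carbonyl carbon of the ester. The pairing of the atoms is carbon to carbon and nitrogen to nitrogen: C8 is joined to C9, and N1 is joined to N3. At the saddle point the reacting atoms form a ring of five atoms.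

The product `COC(=O)[C:9]1=[N:3][N:1]=[N:6][C@H:8]1C(C)=O` holds a new five-membered ring, closed by the two new bonds, and N1 and N6 are drawn with no formal charge. C8 is now a stereocentre, drawn with one configuration, and it bears its hydrogen and the acetyl group. C9 bears the ester group and is doubly bonded to N3.

Barriers from the separated molecules, in electronic energy, in the gas phase, on geometries optimised at B3LYP-D3(BJ)/def2-SVP. Between B3LYP-D3(BJ)/def2-SVP and B3LYP-D3(BJ)/def2-TZVP this step's barrier moves by +3.5 kcal/mol: from 15.5 kcal/mol to 19.0 kcal/mol. Of its class 47 steps are computed alike: for them that move has a median of +3.2 kcal/mol, and eight of ten lie between +2.3 kcal/mol and +7.0 kcal/mol: this step lies inside that span. A next step of this class computed alike: its barrier at B3LYP-D3(BJ)/def2-SVP plus the class's median, give or take 3.8 kcal/mol, is what to expect at B3LYP-D3(BJ)/def2-TZVP: it held in eight of ten or more of these steps. On this step itself 15.5 kcal/mol with the median added gives 18.7 kcal/mol, 0.3 kcal/mol from the 19.0 kcal/mol at B3LYP-D3(BJ)/def2-TZVP: within that allowance; taken as it is, the barrier at B3LYP-D3(BJ)/def2-SVP misses that at B3LYP-D3(BJ)/def2-TZVP by 3.5 kcal/mol; this step is itself among the 47 steps counted.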